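The question is which bonds change between the labelled atoms of this step, and what barrier the calculation assigns to it.

In the reaction as drawn, `C[C:1]1=[C:9](c2ccccc2)[C@@H:3]2CC[C@H:2]1[C:7]2=[O:4]>>C[C:1]1=[CH:2]CC[CH:3]=[C:9]1c1ccccc1.[C-:7]#[O+:4]`, a methyl group sits on C1 and a phenyl group on C9, and these two atoms are the ends of the one carbon-carbon double bond of the reactant outside the phenyl ring.

As drawn, from left to right, this step is a cheletropic loss of carbon monoxide from a cyclic ketone to a diene.

The reactant `C[C:1]1=[C:9](c2ccccc2)[C@@H:3]2CC[C@H:2]1[C:7]2=[O:4]` is bicyclic, with seven ring atoms. C2 and C3 are its bridgeheads, both drawn as stereocentres, each bearing one hydrogen, and three bridges join them. C1 and C9 make up one bridge of two atoms, with C1 bonded to C2 and C9 bonded to C3. Two methylene groups make up a second bridge of two atoms. The carbonyl carbon C7 alone is the third bridge, and O4 is double-bonded to it. The two carbon bridges and the bridgeheads make a six-membered ring, and two five-membered rings share C7.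

Two bonds break, C3-C7 and C2-C7, and these are the two links between the carbonyl carbon and the rest of the molecule. No bond forms between atoms that were apart in the reactant. C3-C9 rises to a double bond, C1-C2 rises to a double bond, and C9-C1 drops to a single bond. C7-O4 is a double bond in the reactant and is drawn as a triple bond in the product, with a formal negative charge on C7 and a formal positive charge on O4.

The products are carbon monoxide `[C-]#[O+]` and the diene `C[C:1]1=[CH:2]CC[CH:3]=[C:9]1c1ccccc1`, a single six-membered ring in which C2 and C3 are no longer stereocentres and each bears one hydrogen and two ring neighbours, with the methyl group still on C1 and the phenyl group still on C9.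

Counted from the reactant at its lowest located minimum; in this class one molecule passes through the saddle point; all at B3LYP-D3(BJ)/def2-SVP in the gas phase, the geometries and harmonic frequencies too.

Added here is the change in zero-point energy, the energy that a molecule's vibrations keep even at absolute zero.

This reaction's barrier: 36.6 kcal/mol in electronic energy, 34.0 kcal/mol with zero-point energy; the correction is -2.6 kcal/mol.

In the 383 reactions counted for this class the median correction is -2.5 kcal/mol, four in five from -2.8 kcal/mol to -2.3 kcal/mol.

Among these reactions a correction of -2.5 kcal/mol brought the electronic barrier to the one with zero-point energy, within a margin of 0.3 kcal/mol, in at least four cases in five.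

Here: 36.6 kcal/mol less 2.5 kcal/mol leaves 34.1 kcal/mol, against 34.0 kcal/mol computed: 0.1 kcal/mol apart, inside the margin.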